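The forecaster thought first of a shift of a saturated ring carbon. In `[H]/N=[C:3]1\[C:2](N)=[C:7](C)C[CH:9]1N` the amino-bearing C9 is bonded to the imine carbon C3, and C3 is joined through C2 to the methyl-bearing C7. All four atoms belong to a ring of five carbons. In the product `C[C:7]1([C:2](N)=[C:3]=N)C[CH:9]1N` the atom C9 is attached to C7 in place of C3, so the five-membered ring is gone and a three-membered ring stands in its place, with C7 carrying the chain that runs through C2 to C3 and its nitrogen. As drawn, C9-C7 forms and C9-C3 breaks. As drawn, too, C2-C7 drops to a single bond and C3-C2 rises to a double bond, which leaves C3 doubly bonded on both sides.

The forecaster reasoned that the forward direction would be the costly one. It reasoned that a small ring has to be built, that the conjugation of the amino-substituted double bond with the imine would be given up, and that a cumulated carbon-nitrogen unit should be the less stable arrangement. The forecaster thought that the new bond would have to be made at a carbon with four carbon neighbours and that this would add to the cost. It expected some help from the amino group on C2, which could push electron density toward C3 as the old bond opens, and it expected the amino group on C9 to stabilise the migrating centre. The forecaster judged that an alkyl shift across an allylic framework should be a poorly allowed process all the same. From these points a high barrier was expected. The forecaster argued that so uphill a step should have a transition state resembling the product. It pictured C9 bridging C3 and C7, with the old bond expected to be stretched a long way and the new bond expected to be close to its destination.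

The geometry comes first. In the optimised saddle point the reacting atoms C9, C3, C2 and C7 form a ring of four atoms, and the motion across it has a single imaginary frequency of 362i cm-1. The new bond of the small ring appears as C9-C7 at 2.20 Å at the transition state, set against C9-C7 at 1.52 Å at the product end of the path. On this distance, the blind forecast of 1.95 Å for C9-C7 at the transition state came out 0.25 Å too short. The bond that opens starts as C9-C3 at 1.53 Å at the reactant end of the path and is found as C9-C3 at 2.43 Å at the transition state. The forecast of 2.25 Å for C9-C3 came out 0.18 Å too short.

How far each bond has come is a matter of bond orders; the charges are IAO charges and the bond orders are of Wiberg's kind, in the IAO basis, at B3LYP-D3(BJ)/def2-SVP. The saddle point has C9-C7 with a bond order of 0.38 at the transition state and C9-C3 with a bond order of 0.19. Along the chain between the two ends of the shift it has C3-C2 with a bond order of 1.57 and C2-C7 with a bond order of 1.14. In terms of progress, C9-C7 stands at 41% of its change in bond order, and C9-C3 stands at 80% of its change in bond order. For the pair, the two forming and breaking bonds have made 61% of their change in bond order on average. As to the place of the saddle point on the path, the blind forecast that the transition state would be late holds: this is a late transition state.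

The energies remain, and what follows is electronic energy at M06-2X/def2-TZVP on geometries from B3LYP-D3(BJ)/def2-SVP in the gas phase wherever nothing else is named, with each barrier counted from the minimum at the reactant end of the path. Between its two ends the step has a reaction energy in electronic energy between the minima at the two ends of the path at M06-2X/def2-TZVP//B3LYP-D3(BJ)/def2-SVP in the gas phase that comes to 43.3 kcal/mol. The climb to the saddle point was evaluated with three functionals: the barrier in electronic energy above the minimum at the reactant end of the path in the gas phase, always with the saddle point and the minima on both sides as optimised at B3LYP-D3(BJ)/def2-SVP, comes to 85.3 kcal/mol at B3LYP-D3(BJ)/def2-SVP, 93.0 kcal/mol at ωB97M-V/def2-TZVP and 90.7 kcal/mol at M06-2X/def2-TZVP. Against the last of these values, the blind forecast of 42.0 kcal/mol for the barrier in electronic energy above the minimum at the reactant end of the path at M06-2X/def2-TZVP//B3LYP-D3(BJ)/def2-SVP in the gas phase came out 48.7 kcal/mol too low.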